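`Cl[C:1]1=[C:8](Oc2ccccc2)[O:2][C:10](=[O:5])[C:7]1=[O:3]>>[O+:5]#[C-:10].Cl[C:1]([C:8](Oc1ccccc1)=[O:2])=[C:7]=[O:3]`

`Fc1ccc([C:8]2=[C:1](Cl)[C:7](=[O:3])[C:10](=[O:5])[O:2]2)cc1>>[O+:5]#[C-:10].Fc1ccc([C:8](=[O:2])[C:1](Cl)=[C:7]=[O:3])cc1`

The two reactions drawn here belong to one class: read from left to right, each is a loss of carbon monoxide from a furan-2,3-dione to an alpha-oxoketene.

What stays the same in the phenoxy member and the 4-fluorophenyl member is the core: a five-membered ring with one ring oxygen, two carbonyl groups side by side and a chlorine. Going round the ring, C1 carries the chlorine and is double-bonded to C8. C8 is bonded to the ring oxygen O2, and O2 to the carbonyl carbon C10, which carries O5. C10 is bonded to the carbonyl carbon C7, which carries O3, and C7 is bonded to C1.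

In both members, two bonds break, O2-C10 and C10-C7, and none forms. C10 departs with O5 as carbon monoxide, and C10-O5 rises to a triple bond. In the atoms that remain, C1-C8 drops to a single bond, O2-C8 rises to a double bond, and C7-C1 rises to a double bond.

The one group that changes sits on C8. In the phenoxy member it is joined to C8 through its oxygen. In the 4-fluorophenyl member a benzene ring is joined directly to C8 through a ring carbon, with fluorine on the ring position opposite that carbon. C8 is an end of neither broken bond: it stands next to O2, an atom that loses a bond.

The second product is the open-chain alpha-oxoketene, with the chlorine on C1 between the ketene unit of C7 and O3 and the new carbonyl of C8 and O2. C8 keeps its group, which gives a phenyl ester in the phenoxy member and an aryl ketone in the 4-fluorophenyl member.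

Gaps of 1.0 kcal/mol or less are left uncalled; the zero of both barriers is the reactant at its lowest located minimum; all barriers here are electronic energies from one level, B3LYP-D3(BJ)/def2-SVP; the geometries come from the gas phase for both media.

In the gas phase one finds a barrier of 21.1 kcal/mol for the phenoxy member and of 35.4 kcal/mol for the 4-fluorophenyl member; the phenoxy member's is the lower by 14.3 kcal/mol.

The phenoxy member's barrier stands at 24.5 kcal/mol and the 4-fluorophenyl member's at 38.4 kcal/mol in a conductor-like polarizable continuum model of acetonitrile: the two lie 13.9 kcal/mol apart, and the phenoxy member has the lower barrier.

From the gas phase to the conductor-like model of acetonitrile the phenoxy member's barrier moves by +3.4 kcal/mol and the 4-fluorophenyl member's by +3.0 kcal/mol; taken as the 4-fluorophenyl member's barrier less the phenoxy member's, the gap is +14.3 kcal/mol in the gas phase and +13.9 kcal/mol in the conductor-like model of acetonitrile, a move of 0.4 kcal/mol.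

Among 345 counted pairs that 238 reactions of the class form, the median size of a barrier's move is 3.0 kcal/mol, that of a gap's move 0.4 kcal/mol; 0.9 kcal/mol or less holds for eight of ten gaps; counted over the 196 pairs whose gap is called in the gas phase: the same order in the conductor-like model of acetonitrile in 183, the other order in none, too close to call in 13; the count holds this pair too.

For a further pair of this class, what the gap is in the gas phase serves as the estimate in the conductor-like model of acetonitrile, and 0.9 kcal/mol is what eight of ten keep within; a barrier by itself moves by 3.0 kcal/mol in the median, at least twice as far as a gap (0.4 kcal/mol); none of these numbers says how accurate the continuum model is.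

With 0.4 kcal/mol, the move of this pair's gap lies within the 0.9 kcal/mol that eight of ten keep; the phenoxy member has the lower barrier in the gas phase and in the conductor-like model of acetonitrile alike: the order holds.

How often such an estimate holds was counted on some computed cases of the class; for further cases it may hold less often.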